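All the forecaster had to go on was the drawn reaction, `C[CH:8](C)[C:5](=O)[C:2](C)(C)[CH:7]=O>>C[C:2](C)=[C:5]=O.C[CH:8](C)[CH:7]=O`, the list of bonds that change, and the method to be used. It had no geometry, no energy and no bond order. The reactant `C[CH:8](C)[C:5](=O)[C:2](C)(C)[CH:7]=O` is a keto aldehyde. Its ketone carbon C5 carries the isopropyl carbon C8 on one side and the quaternary carbon C2 on the other, and C2 carries the formyl carbon C7. On the product side stand the ketene `C[C:2](C)=[C:5]=O` and the aldehyde `C[CH:8](C)[CH:7]=O`. Between the two drawings C8-C7 forms, C2-C7 breaks and C8-C5 breaks, while C2-C5 rises to a double bond. The reacting atoms C2, C5, C8 and C7 make a ring of four atoms at the transition state.

The forecaster reasoned that a four-centre swap of carbon-carbon single bonds gets poor electronic support. It expected that two strong bonds would have to be given up to a good extent before the new bond could pay anything back. The barrier should therefore be very high, in the forecaster's view. The forecaster thought that the formyl group would migrate comparatively well through its pi system, and it reasoned that the growing ketene pi bond would give some help too. It also expected the energy cost of the reaction to add to the barrier.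

On the geometry, the forecaster pictured the formyl carbon as a bridging fragment between the two carbons that exchange it. The bond being given up at the quaternary carbon should be markedly stretched. The new bond to the isopropyl carbon was expected to be long but more than a mere contact. The forecaster concluded that the transition state would be late, and it argued this from the stretched breaking bond, from developed ketene character and from the energy cost of the reaction.

The RGD1 data set reports no path followed from this saddle point at a DFT level; it assigned the saddle point to this reaction with a trained classifier. The saddle point and the energies are the set's: electronic energies at B3LYP-D3/TZVP in the gas phase, each side as the set optimised it, each molecule on its own. Ours, at B3LYP-D3(BJ)/def2-SVP on the set's geometries, are the bond orders (Wiberg, IAO basis) and the IAO charges.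

The geometry of the four-membered ring comes before the energies. For the new bond, the optimised saddle point has C8-C7 at 1.97 Å at the transition state. On this distance, the forecast of 2.00 Å for C8-C7 was 0.03 Å too long, which counts as a hit. The bond from the quaternary carbon to the formyl carbon is next, and the same structure shows C2-C7 at 1.65 Å. The forecast of 2.30 Å for C2-C7 was 0.65 Å too long. The third distance in the ring belongs to the ketone carbon and the isopropyl carbon, with C8-C5 at 2.45 Å.

The bond orders describe the same ring in another currency. The analysis assigns a bond order of 0.54 for C8-C7 and a bond order of 0.73 for C2-C7. Beside these stand a bond order of 0.19 for C8-C5 and, for the bond that becomes the ketene double bond, a bond order of 1.12 for C2-C5. Counted as shares of each bond's whole change: C8-C7 has made 55% of its change in bond order, C2-C7 has made 24% of its change in bond order, and C8-C5 has made 81% of its change in bond order. Over the set, the three forming and breaking bonds have made 53% of their change in bond order on average. As to where the saddle point lies between the two sides, the blind forecast that the transition state would be late does not hold: the saddle point is central.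

Now the energies. For the fragmentation into ketene and aldehyde the calculation finds a reaction energy of 23.9 kcal/mol. The back reaction of the two products has a reverse barrier of 57.3 kcal/mol above the separate products. In the forward direction the climb comes out as a barrier of 81.3 kcal/mol above the reactant. Against that figure, the blind forecast of 92.0 kcal/mol for the barrier was 10.7 kcal/mol too high.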